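The forecaster saw the drawn structures, the list of bonds that change and the kind of calculation that was asked for. It saw no computed energy, no distance and no bond order. The reactant is `C[C@H]1[O:8][C@H:6]2C[C@@:9]12C`, a bicycle of a three-membered carbon ring and a four-membered ring that holds O8; the two rings share the bond C6-C9. The product is `C[C@H]1[O+:8]=[C-:6]C[C@H:9]1C`, one five-membered ring in which C6 is drawn with a negative formal charge and O8 with a positive one. Between the two drawings C6-C9 breaks, C6-H6 breaks and C9-H6 forms, so H6 changes its partner from C6 to C9.

The forecaster reasoned that the step is the reverse of a divalent carbon inserting into a bond between carbon and hydrogen. It thought that such an insertion runs with almost no barrier, so that the forward barrier should lie only slightly above the reaction energy. The forecaster pictured two opposing terms. The opening of both small rings should release energy, while the divalent C6 was expected to be costly even with donation from O8. The forecaster concluded that the first term would offset only part of the second, and it guessed the barrier on that balance. For the geometry it expected C6-C9 to be essentially broken at the transition state. The hydrogen should be largely transferred, with C6-H6 expected to be stretched but not yet at separation. The forecaster judged that the transition state would be late.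

Bond orders (Wiberg, IAO basis) and IAO charges are ours, at B3LYP-D3(BJ)/def2-SVP on the geometries of the data set of Grambow, Pattanaik and Green, as is any energy named at that level. The saddle point and the energies at ωB97X-D3/def2-TZVP are that set's own: electronic energies in the gas phase, each side as the set optimised it. The set checked that the motion of the imaginary mode fits the bonds that change, and it reports no path followed down from the saddle point.

The geometry of the saddle point comes before the energies. The reacting atoms C6, H6 and C9 form a ring of three atoms there, and the vibrational analysis has a single imaginary frequency of 912i cm-1. For the bond from which the hydrogen departs, the optimised reactant has a C6-H6 distance of 1.08 Å in the reactant, and the saddle point has a C6-H6 distance of 1.38 Å at the transition state. On this distance, the forecast of 1.40 Å for C6-H6 is 0.02 Å longer than the calculated value and counts as a hit. The bond shared by the two rings is the next one to ask about. The calculation finds a C6-C9 distance of 1.50 Å in the reactant and a C6-C9 distance of 1.85 Å at the transition state. The forecast of 2.25 Å for C6-C9 is 0.40 Å longer than the calculated value. The new bond to hydrogen shows a C9-H6 distance of 1.30 Å, beside a C9-H6 distance of 1.09 Å in the product.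

The energies of the data set come next. The computed climb is a barrier above the reactant that comes to 58.7 kcal/mol. As to its height, the blind forecast of 45.0 kcal/mol for the barrier lies 13.7 kcal/mol under the calculated value. The two sides differ by a reaction energy of 10.4 kcal/mol. The way back has a 48.4 kcal/mol reverse barrier above the product. At this level, that is higher than the forecaster's guess of almost no barrier for the insertion, so the forward barrier lies further above the reaction energy than forecast.

How far has each bond come at the saddle point? In shares of bond order, C9-H6 has made 48% of its change in bond order at the transition state, C6-H6 has made 53% of its change in bond order, and C6-C9 has made 49% of its change in bond order. The three forming and breaking bonds have made 50% of their change in bond order on average. Regarding the position of the saddle point between the two sides: the blind forecast that the transition state would be late does not hold: the transition state is central.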